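`O=[N+]([O-])c1cccc([C:9]2=[CH:6][C@H:1]3O[C@@H:5]2[CH:2]=[CH:8]3)c1`

Start with the drawing. Two bridgehead carbons, C1 and C5, are joined through an oxygen atom, and two further bridges link them. One bridge is the double bond between C2 and C8, with hydrogens as its only substituents. The other is the double bond between C6 and C9, and C9 carries the nitrophenyl group, right next to C5. What does the reaction do to that skeleton? Here it is: `O=[N+]([O-])c1cccc([C:9]2=[CH:6][C@H:1]3O[C@@H:5]2[CH:2]=[CH:8]3)c1>>O=[N+]([O-])c1cccc(-[c:9]2[cH:6][cH:1]o[cH:5]2)c1.[CH:8]#[CH:2]`.

The step drawn here, read from left to right, is a retro-Diels-Alder loss of an alkyne from a 7-oxanorbornadiene to a furan.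

Which bonds go? C1-C8 and C5-C2 break. That frees C2 and C8 as `C#C`, while C1, C6, C9 and C5 stay with the oxygen in the ring of `O=[N+]([O-])c1cccc(-[c:9]2[cH:6][cH:1]o[cH:5]2)c1`, and C9 keeps the nitrophenyl group.

From the structures alone, what should this cost? The forecaster pictured a pinched bicycle that would give up energy on opening. It reasoned that the new furan ring would help as well. It expected the high energy of the departing alkyne to outweigh both, so the step should cost energy overall. The forecaster thought the oxygen bridge would weaken the breaking bonds. It expected the barrier to stand above the reaction energy, since both bonds would have to stretch before the furan ring paid anything back.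

How high is it, then? Barriers are counted from the reactant at its lowest located minimum; unless something else is named they are given in electronic energy, in the gas phase, at ωB97M-V/def2-TZVP//B3LYP-D3(BJ)/def2-SVP. For this saddle point the calculation gives a 41.5 kcal/mol barrier in electronic energy above the reactant at its lowest located minimum at ωB97M-V/def2-TZVP//B3LYP-D3(BJ)/def2-SVP in the gas phase. The blind forecast of 31.0 kcal/mol for the barrier in electronic energy above the reactant at its lowest located minimum at ωB97M-V/def2-TZVP//B3LYP-D3(BJ)/def2-SVP in the gas phase was 10.5 kcal/mol too low.

What happens when vibrations enter? Next comes a 38.3 kcal/mol barrier in electronic energy with zero-point energy above the reactant at its lowest located minimum at ωB97M-V/def2-TZVP//B3LYP-D3(BJ)/def2-SVP in the gas phase. After that you reach a 38.9 kcal/mol barrier in enthalpy above the reactant at its lowest located minimum at ωB97M-V/def2-TZVP//B3LYP-D3(BJ)/def2-SVP in the gas phase. The free energy of activation is the free-energy gap between the saddle point and the reactant, the quantity that goes into a rate. Here you find a 37.7 kcal/mol barrier in free energy (harmonic, 1 atm) above the reactant at its lowest located minimum at ωB97M-V/def2-TZVP//B3LYP-D3(BJ)/def2-SVP in the gas phase. Changing both the low-mode treatment and the standard state brings a 37.8 kcal/mol barrier in free energy (low modes after Grimme, 1 M) above the reactant at its lowest located minimum at ωB97M-V/def2-TZVP//B3LYP-D3(BJ)/def2-SVP in the gas phase.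

Now keep the geometries and change the method. With the saddle point and the minima on both sides kept as optimised at B3LYP-D3(BJ)/def2-SVP, the barrier in electronic energy above the reactant at its lowest located minimum in the gas phase comes to 36.8 kcal/mol at B3LYP-D3(BJ)/def2-SVP, 35.1 kcal/mol at B3LYP-D3(BJ)/def2-TZVP, 38.3 kcal/mol at M06-2X/6-311+G(d,p), 41.0 kcal/mol at M06-2X/6-31G(d) and 41.5 kcal/mol at ωB97M-V/def2-TZVP.

Last come the continuum media. Going from the gas phase to the SMD (solvation model based on density) continuum model of toluene at B3LYP-D3(BJ)/def2-SVP, in electronic energy, raises the barrier, counted from the reactant at its lowest located minimum, by 1.6 kcal/mol. In the other solvent, going from the gas phase to the SMD (solvation model based on density) continuum model of acetonitrile at B3LYP-D3(BJ)/def2-SVP, in electronic energy, raises the barrier, counted from the reactant at its lowest located minimum, by 1.2 kcal/mol.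

Where does the step lead? The step has a 12.4 kcal/mol reaction energy in electronic energy between the minima at the two ends of the path at ωB97M-V/def2-TZVP//B3LYP-D3(BJ)/def2-SVP in the gas phase. The products bring a 16.4 kcal/mol reaction energy in electronic energy between the separate, relaxed molecules of the two sides at ωB97M-V/def2-TZVP//B3LYP-D3(BJ)/def2-SVP in the gas phase. On the overall cost, the blind forecast of 14.0 kcal/mol for the reaction energy in electronic energy between the separate, relaxed molecules of the two sides at ωB97M-V/def2-TZVP//B3LYP-D3(BJ)/def2-SVP in the gas phase was 2.4 kcal/mol too low.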